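What changes in `C[C:7](=[CH2:2])[C:9](C)=[O:1].C1[CH:6]=[CH:5]1>>C[C:7]1=[C:9](C)[O:1][C@@H:5]2C[C@@H:6]2[CH2:2]1`, and what margin do I keep on a barrier of this kind?

The ring of atoms in which the bonds change holds six atoms at the saddle point, O1, C9, C7, C2, C6 and C5, in an endo arrangement. The step drawn here, read from left to right, is a hetero-Diels-Alder reaction of a heterodiene with an alkene. The heterodiene `[CH2:2]=[C:7](C)[C:9](C)=[O:1]` is a ketone: O1 is double-bonded to C9, which bears a methyl group and is joined to C7. C7 bears another methyl group and is double-bonded to the methylene end C2. The alkene `[CH:5]1=[CH:6]C1` is cyclopropene, with its double bond C6-C5 in a three-membered ring. C2-C6 forms and O1-C5 forms. C9-O1 drops to a single bond, C2-C7 drops to a single bond, C6-C5 drops to a single bond, and C7-C9 rises to a double bond. The product `C[C:7]1=[C:9](C)[O:1][C@@H:5]2C[C@@H:6]2[CH2:2]1` has a new six-membered ring holding O1, fused at C5 and C6 to the three-membered ring.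

In this class two molecules meet at the saddle point; its barriers here are measured from the separated molecules, at B3LYP-D3(BJ)/def2-SVP, gas phase, on that level's own geometries and harmonic frequencies. No vibration is ever at rest; what all of them keep at absolute zero is the zero-point energy, and its change enters the barrier. A correction of +1.4 kcal/mol leads from this step's barrier of 8.1 kcal/mol in electronic energy to 9.5 kcal/mol with zero-point energy. Counted over 153 of the class's steps, the correction has a median of +1.7 kcal/mol; the middle four fifths reach from +1.4 kcal/mol to +2.0 kcal/mol; the step told here lies at the lower end of that range. With 1.7 kcal/mol added, the electronic barrier met the barrier with zero-point energy within 0.3 kcal/mol in at least four of five counted steps; the same serves for a further step of the class. Here: 9.8 kcal/mol by the sum, 9.5 kcal/mol by the calculation: 0.3 kcal/mol apart, inside the margin.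

How often such an estimate holds was counted on some computed cases of the class; for further cases it may hold less often.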